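`N/[N:3]=[C:8](\N)[O:4][CH2:1]O`

As drawn, the reactant carries an amino group on the imine nitrogen N3, a second amino group on the neighbouring carbon C8, and a hydroxyl group on the methylene carbon C1, in the reaction `N/[N:3]=[C:8](\N)[O:4][CH2:1]O>>N[N:3]([C:8](N)=[O:4])[CH2:1]O`. A carbon-nitrogen bond forms, a carbon-oxygen bond breaks, a carbon-oxygen single bond becomes a double bond and a carbon-nitrogen double bond becomes a single bond: this step and the other members of its class, steps that start from one molecule, taken from two public data sets and computed anew, share this pattern of bonds. The class takes in which changing bonds share an atom and leaves out all else in a structure; in size the members go up to 9 non-hydrogen atoms. The reactant is a single open-chain molecule. Its central carbon C8 is bonded to three heteroatoms: N3 by a double bond, O4 by a single bond, and the nitrogen of its amino group. O4 is the bridging atom, bonded to C8 on one side and to C1 on the other, and C1 bears two oxygens, O4 and the hydroxyl oxygen, along with two hydrogens. N3 carries no hydrogen. The methylene carbon C1 changes partner: C1-O4 breaks and C1-N3 forms, which carries the hydroxymethyl group from oxygen to nitrogen across C8. C8-O4 rises to a double bond and C8-N3 drops to a single bond. At the saddle point C1, O4, C8 and N3 make up a ring of four reacting atoms. What is new in the product is the C1-N3 bond and the carbonyl group at C8: N3 now bears three non-hydrogen neighbours, O4 is a terminal oxygen bonded to C8 alone, and C1 bears nitrogen in place of O4. The geometries come from B3LYP-D3(BJ)/def2-SVP; the barriers, electronic energies in the gas phase, count from the minimum at the reactant end of the path. This step's barrier reads 40.6 kcal/mol at B3LYP/def2-SVP and 40.0 kcal/mol at B3LYP-D3(BJ)/def2-SVP, a move by -0.6 kcal/mol. Over 50 steps of the class, computed alike, that change has a median of -0.5 kcal/mol; its middle eight tenths run from -1.0 kcal/mol to -0.1 kcal/mol: this step lies inside that span. In the median the class hardly moves, by -0.5 kcal/mol: what matters is the allowance; for a next step of this class computed alike, add the class's median to its barrier at B3LYP/def2-SVP and allow 0.5 kcal/mol either way for the barrier at B3LYP-D3(BJ)/def2-SVP: the sum lay that near in eight of ten or more of the steps counted. Two distances for this step: 0.6 kcal/mol between its barriers at B3LYP/def2-SVP and at B3LYP-D3(BJ)/def2-SVP as they stand, 0.1 kcal/mol once the median is added (40.1 kcal/mol): the latter is within the allowance. The 50 steps counted include this step.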